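At the reactant end of the path stands the tetrazole `C[c:8]1[n:6][n:7][n:5](-c2cccnc2)[n:1]1`, every ring bond still in place. Its five ring atoms run C8, N6, N7, N5, N1 and back to C8. C8 carries the methyl group, and N5 carries a pyridine ring, attached through one of that ring's carbons. The reaction as drawn is `C[c:8]1[n:6][n:7][n:5](-c2cccnc2)[n:1]1>>C[C:8]#[N+:1][N-:5]c1cccnc1.[N:6]#[N:7]`. The step drawn here, read from left to right, is a loss of dinitrogen from a 2,5-disubstituted tetrazole to a nitrile imine.

Reading the labels on the two sides, C8-N6 and N5-N7 must break, and N6 and N7 leave the ring as `[N:6]#[N:7]`. The remaining atoms form the open chain of C8, N1 and N5 in `C[C:8]#[N+:1][N-:5]c1cccnc1`, where N1 bears a formal positive charge and N5 a formal negative one, with the methyl group still on C8 and the pyridine ring still on N5. The two other bonds that change, C8-N1 and N7-N6, join atoms that are already neighbours in the ring, and both are drawn as triple bonds on the right-hand side. No bond forms here between atoms that start apart. The drawing leaves three matters open: how high the path climbs, where on it the transition state lies, and in what order the two breaking bonds change.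

Two conventions are needed to take these up. For the energies, barriers are counted from the minimum at the reactant end of the path; unless something else is named they are given in electronic energy, in the gas phase, at B3LYP-D3(BJ)/def2-SVP. For the bonds, bond orders are Wiberg bond orders in the IAO basis.

The two bonds to look at along the path are C8-N6 and N5-N7. 1% into the stretch of the path in which the bonds change, the electronic energy at B3LYP-D3(BJ)/def2-SVP in the gas phase stands at 10.3 kcal/mol above the minimum at the reactant end of the path; C8-N6 is 1.37 Å long (bond order 1.28), N5-N7 is 1.44 Å long (1.15).

Where does the transition state lie? The transition state comes at 60% of the stretch of the path in which the bonds change. On the position of that saddle point, judged by how far the bond changes have come, the transition state is late. How high does it stand? The climb comes out as a 37.7 kcal/mol barrier in electronic energy above the minimum at the reactant end of the path at B3LYP-D3(BJ)/def2-SVP in the gas phase. Beside it stands a 45.5 kcal/mol barrier in electronic energy above the minimum at the reactant end of the path at ωB97M-V/def2-TZVP//B3LYP-D3(BJ)/def2-SVP in the gas phase.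

Do C8-N6 and N5-N7 change together or one after the other? Along the path C8-N6 lags behind N5-N7. In the calculation, N5-N7 is half changed at 32% of the stretch of the path in which the bonds change, and C8-N6 is half changed at 55% of that stretch. And in how many stages do the bonds change? Along the path the bonds change in one stage.

The same two bonds, C8-N6 and N5-N7, are the ones to read at the next point. 74% into the stretch of the path in which the bonds change, the electronic energy at B3LYP-D3(BJ)/def2-SVP in the gas phase stands at 34.0 kcal/mol above the minimum at the reactant end of the path; C8-N6 is 2.04 Å long (bond order 0.25), N5-N7 is 2.29 Å long (0.18). The point at 74% of that stretch is not the path's end: its energy stands 17.0 kcal/mol above the minimum at the product end of the path. The calculation gives a reaction energy in electronic energy between the minima at the two ends of the path at B3LYP-D3(BJ)/def2-SVP in the gas phase that comes to 17.0 kcal/mol.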